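`FC(F)(F)O[C:8]1=[C:6](Cl)[C:10](=[O:1])[C:4](=[O:7])[O:2]1>>[O+:7]#[C-:4].FC(F)(F)O[C:8](=[O:2])[C:6](Cl)=[C:10]=[O:1]`

`CC(C)[C:8]1=[C:6](Cl)[C:10](=[O:1])[C:4](=[O:7])[O:2]1>>CC(C)[C:8]([C:6](Cl)=[C:10]=[O:1])=[O:2].[C-:4]#[O+:7]`

The two reactions shown share their class: either one, taken from left to right as drawn, is a loss of carbon monoxide from a furan-2,3-dione to an alpha-oxoketene.

The trifluoromethoxy member and the isopropyl member share one left-hand skeleton: a five-membered ring of O2, C4, C10, C6 and C8, with carbonyl oxygens O7 on C4 and O1 on C10, a chlorine on C6 and a double bond between C6 and C8. The right-hand side of each holds two separate molecules. One is carbon monoxide, made of C4 and O7. The other is an open chain with all the remaining atoms, in which O2 is a carbonyl oxygen on C8 and C10 is the central carbon of the ketene unit. The same bonds change in both reactions. O2-C4 and C4-C10 break. O2-C8 rises to a double bond, C10-C6 rises to a double bond, and C6-C8 drops to a single bond. C4-O7 is double on the left-hand side and triple on the right-hand side. The one group that differs stands on C8: a trifluoromethoxy group, joined through its oxygen, in the trifluoromethoxy member, and an isopropyl group, joined through its central carbon, in the isopropyl member. On the left-hand side it sits on a ring atom whose bonds change, next to O2 and C6, with C8 two bonds from C4 and two from C10. On the right-hand side it stays on C8.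

Lower means more negative or less positive, and a lower member is named only where the two differ by more than 1.0 kcal/mol; gas phase and electronic energy are common to the four reaction energies; the four numbers rest on the structures optimised at B3LYP-D3(BJ)/def2-SVP; both reaction energies are defined alike: the difference between the separate, relaxed molecules of the two sides, with the left-hand side subtracted. At M06-2X/def2-TZVP the trifluoromethoxy member shows a reaction energy of 3.8 kcal/mol, the isopropyl member one of 19.4 kcal/mol; the trifluoromethoxy member's reaction energy is the lower of the two, by 15.6 kcal/mol. The trifluoromethoxy member has a reaction energy of 3.4 kcal/mol at ωB97M-V/def2-TZVP, the isopropyl member one of 19.0 kcal/mol; the trifluoromethoxy member's reaction energy is the lower of the two, by 15.6 kcal/mol. Subtracting the trifluoromethoxy member's reaction energy from the isopropyl member's gives the energy of a formal exchange: the isopropyl member's reaction forwards, the trifluoromethoxy member's backwards. On going from M06-2X/def2-TZVP to ωB97M-V/def2-TZVP the reaction energy of the trifluoromethoxy member shifts by -0.4 kcal/mol, the one of the isopropyl member by -0.4 kcal/mol; the difference is +15.6 kcal/mol both times: unchanged to the tenth. Within the class (391 counted pairs from 284 reactions), by size, reaction energies shift by 0.7 kcal/mol in the median and differences change by 0.2 kcal/mol; eight in ten differences change by no more than 0.8 kcal/mol; for the 229 pairs that can be ranked at M06-2X/def2-TZVP, the ranking at ωB97M-V/def2-TZVP is the same in 212, reversed in none and too close to call in 17; this pair is one of the pairs counted for the class. Given a further pair from this class, the difference at ωB97M-V/def2-TZVP can be put equal to the one at M06-2X/def2-TZVP, a rule that is off by 0.8 kcal/mol or less eight times out of ten; the ranking is kept in 212 of 229 ranked pairs; single reaction energies are shifted at least twice as much, 0.7 kcal/mol against 0.2 kcal/mol in the median; what is measured is the change of level, not the error of either level. In this pair the difference is the same to the tenth at both settings, within the rule's 0.8 kcal/mol; the trifluoromethoxy member stays the lower member, at M06-2X/def2-TZVP and at ωB97M-V/def2-TZVP.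

How often such an estimate holds was counted on some computed cases of the class; for further cases it may hold less often.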